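`[Au+:1]<-1(<-[C:6](C)#[C:3]1c1c(Cl)ccc(c1[NH2:5])OC1C(c2ccccc2C(C=1Cl)=O)=[O:4])<-[C:7]1N(C(C)C)C=CN1C(C)C`

We begin with what the step leaves untouched: Au1 stays bonded to C7, the chlorinated quinone stays on its ether oxygen, and the chlorine stays on the aniline ring. Here is the whole step on our board: `[Au+:1]<-1(<-[C:6](C)#[C:3]1c1c(Cl)ccc(c1[NH2:5])OC1C(c2ccccc2C(C=1Cl)=O)=[O:4])<-[C:7]1N(C(C)C)C=CN1C(C)C>>[Au:1](<-[C:7]1N(C(C)C)C=CN1C(C)C)[C:3]1c2c(Cl)ccc(c2[NH2+:5][C:6]=1C)OC1C(=[O:4])c2ccccc2C(=O)C=1Cl`. We read the metal first. The ligands on Au1 at the start include a diisopropyl imidazolylidene carbene, and Au1 also holds the alkyne C3-C6 side-on. N5, with H5 on it, sits on the ring carbon next to the one carrying C3. What happens here is the closure of a five-membered ring by a neighbouring heteroatom on a gold-bound alkyne. In the drawing C6-N5 forms while Au1-C6 breaks. Behind geometries and energies stands the neural network potential OrbMol v2. The whole is a cation with one charge, taken without a counterion.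

The forecaster saw the structures, the type of step, the method and a remark on the start, but no number. The forecaster reasoned that the carbene, a strong donor, left the cationic gold only moderately electrophilic and loosened the side-on hold, letting the metal slip toward C3. It judged that the methyl group on C6 stabilised positive charge there, which made attack at C6 electronically reasonable. Against that, the forecaster judged N5 a weak nucleophile, an aniline nitrogen with its lone pair partly spread into the ring, and reasoned that the aryloxy group and the chlorine drew on it further. The forecaster also judged the closure geometrically awkward, with the nitrogen reaching across to the far alkyne carbon and bending the alkyne strongly. From those points it expected a moderate barrier and a forming bond still long at the transition state, with the nitrogen becoming a full ammonium only late. For the energy change, the forecaster set the new carbon-nitrogen bond, the indole-like ring, the strong gold-vinyl bond and a hydrogen bond from the nitrogen proton to O4 against a bare ammonium on a weakly basic nitrogen, and settled on modest exothermicity.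

Now we turn to the computed path. OrbMol v2 imitates ωB97M-V/def2-TZVPD; a small network trained at that level on like steps corrected the electronic energies. The electronic energies hold no zero-point energy. Energies are gas-phase electronic energy, counted from the first minimum. The closure has to cross a 15.9 kcal/mol barrier. The path was traced from one initial conformer. The guess for the barrier, 13.0 kcal/mol, came out 2.9 kcal/mol too low. The end lies 8.8 kcal/mol below the start. That leaves a barrier that comes to 24.7 kcal/mol for the way back. The guess of -7.0 kcal/mol for the end minus the start turned out 1.8 kcal/mol too high.

We write the new ring bond on the board next. At the top of the barrier C6-N5 is 2.31 Å, in the final form 1.50 Å. The guess of 1.95 Å for C6-N5 at the saddle point turned out 0.36 Å too short. In the starting form Au1-C6 is 2.27 Å, at the top of the barrier 2.61 Å, in the final form 3.01 Å. The guess for Au1-C6 in the transition structure, 2.70 Å, lay 0.09 Å too long. What does the metal do meanwhile? Au1-C3 goes from 2.27 Å through 2.11 Å at the top of the barrier to 2.06 Å. At the top of the barrier the angle Au1-C3-C6 comes to 98°; it is 74° in the starting form and 123° in the final form. C3-C6 passes from 1.22 Å through 1.26 Å at the top of the barrier to 1.34 Å. Au1-C7 passes from 2.04 Å through 2.06 Å at the top of the barrier to 2.07 Å. At the top of the barrier the angle C7-Au1-C3 is 178°, in the final form 176°. And where does H5 go relative to the quinone carbonyl? In the starting form the distance H5···O4 is 3.0 Å, at the top of the barrier 2.1 Å, in the final form 1.8 Å.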